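`C[Si](C)(C)O[C:2]1=[CH:6][CH2:4][S:9](=O)(=O)[CH2:3]1`

C4-S9 and C3-S9 are the two bonds that have to break in `C[Si](C)(C)O[C:2]1=[CH:6][CH2:4][S:9](=O)(=O)[CH2:3]1>>C[Si](C)(C)O[C:2]([CH:6]=[CH2:4])=[CH2:3].O=[S:9]=O`. Nothing new is joined in this reaction: every other change is one of bond order between carbon atoms that are already neighbours. The reactant `C[Si](C)(C)O[C:2]1=[CH:6][CH2:4][S:9](=O)(=O)[CH2:3]1` is a cyclic sulfone, and its ring has five members. The sulfur atom S9 is bonded to the methylene carbons C4 and C3, C4 is bonded to C6, which bears one hydrogen, and C3 is bonded to C2, which carries the trimethylsilyloxy group. The one double bond of the ring as drawn joins C6 and C2, and S9 carries two oxygen atoms. Those two oxygen atoms stay on sulfur, so S9 leaves the ring as `O=[S:9]=O`. Loss of C4-S9 frees one valence at C4, and loss of C3-S9 frees one at C3. These two carbon atoms are the ends of the open chain C4, C6, C2, C3 that remains. The drawn product `[CH2:4]=[CH:6][C:2](=[CH2:3])O[Si](C)(C)C` therefore has a double bond at each end of the chain, C4-C6 and C2-C3, with the single bond C6-C2 between them. The trimethylsilyloxy group stays on C2, an inner carbon of the diene. No hydrogen atom changes its place, and no atom in the drawn structures bears a formal charge. One ring thus gives two separate molecules in a single step. How high is the saddle point on the way from the ring to these two molecules?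

Energies are electronic, at B3LYP-D3(BJ)/def2-SVP; the barrier is counted from the minimum at the reactant end of the path; each number in a solvent rests on single points at the gas-phase geometries and is set against the gas phase; 0.5 kcal/mol or less counts as about the same. The calculation finds a barrier of 15.8 kcal/mol in the gas phase. The conductor-like model raises the barrier by 1.2 kcal/mol in acetonitrile and raises it by 0.7 kcal/mol in toluene. SMD raises the barrier by 1.2 kcal/mol in acetonitrile and raises it by 0.8 kcal/mol in toluene. Which of the two continuum models is used, the conductor-like one or SMD, moves the barrier by no more than 0.5 kcal/mol for either solvent. By charge is meant the IAO charge. The labelled atoms are the five ring atoms of the reactant as drawn, C2, C3, C4, C6 and S9: C4-S9 and C3-S9 break, C4-C6 rises to a double bond, C2-C3 rises to a double bond, and C6-C2 drops to a single bond. Signs aside, the labelled atoms bear 0.59 e less charge at the transition state than at the reactant end of the path. Take 100 steps computed alike whose labelled atoms bear over 0.10 e less charge, signs aside, at the transition state: acetonitrile in the conductor-like model lowers the barrier in 31 of them, leaves it about the same in 36 and raises it in 33; this step is among the 33 with the higher barrier; in SMD acetonitrile raises this step's barrier. On the same geometries the more reliable ωB97M-V/def2-TZVP gives this step a gas-phase barrier of 31.2 kcal/mol.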